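I start with what is drawn. The reaction for the benzyl member is `Br[C:1]([CH:4]=[CH2:3])=[CH2:8].c1ccc(CC[CH:5]=[O:6])cc1>>Br[C:1]1=[CH:4][CH2:3][C@H:5](CCc2ccccc2)[O:6][CH2:8]1`. The diene `[CH2:3]=[CH:4][C:1](=[CH2:8])Br` carries bromine on C1, and it is the same in both members. The aldehyde carbon C5 gains a bond, and that carbon is where the variation sits. In `[O:6]=[CH:5]CCc1ccccc1`, C5 carries a two-carbon chain that ends in a phenyl ring. In `[O:6]=[CH:5]Cc1ccc(Br)cc1`, C5 carries one methylene and then a ring with a bromine para to that methylene. The varied group is attached directly to a reacting atom. Its aryl ring is not: a chain separates it from C5. Two bonds must form, C3-C5 and C8-O6. C5-O6 drops to a single bond, C3-C4 and C1-C8 drop to single bonds, C4-C1 rises to a double bond, and a six-membered ring closes.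

What should the variation do? The forecaster reasoned that an aryl ring one carbon from the carbonyl should withdraw electron density, and that the para bromine should make the carbonyl a little more electrophilic. Such an aldehyde should accept electrons from the diene a little better. The chain of the benzyl member would hold its ring farther off and would leave that aldehyde behaving like a plain alkyl aldehyde. The forecaster expected the 4-bromophenyl member to have the lower barrier. The forecaster reasoned that a remote change on identical reacting cores should leave only a slight gap.

Unless something else is named, an energy here is an electronic energy at ωB97M-V/def2-TZVP on geometries from B3LYP-D3(BJ)/def2-SVP in the gas phase and a barrier is counted from the separated molecules. On direction: the blind forecast that the 4-bromophenyl member would have the lower barrier holds: the barrier in electronic energy above the separated molecules at ωB97M-V/def2-TZVP//B3LYP-D3(BJ)/def2-SVP in the gas phase for the benzyl member, 27.5 kcal/mol, is higher than that for the 4-bromophenyl member, 25.4 kcal/mol. The blind forecast of 1.0 kcal/mol for the gap by which the 4-bromophenyl member would lie below the other, both barriers taken in electronic energy above the separated molecules at ωB97M-V/def2-TZVP//B3LYP-D3(BJ)/def2-SVP in the gas phase, came out 1.1 kcal/mol too small, which counts as a hit. I note the effect of the variation at C5: the barrier in electronic energy above the separated molecules at ωB97M-V/def2-TZVP//B3LYP-D3(BJ)/def2-SVP in the gas phase of the 4-bromophenyl member lies 2.1 kcal/mol below that of the benzyl member.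

Next, the two saddle points. The group sits on C5. The bond I take up next is C3-C5, and then C8-O6, the other new bond. Bond orders are Wiberg bond orders in the IAO basis, at B3LYP-D3(BJ)/def2-SVP. I set the two members side by side on both bonds: the two members are about the same in the C3-C5 distance, the C8-O6 distance, the share of its change in bond order that C3-C5 has made and the share of its change in bond order that C8-O6 has made, all at the transition state. Where on the path does each saddle point sit? The transition state is central in both members.

Now the end of the step, the closed ring. The reaction energy in electronic energy between the separate, relaxed molecules of the two sides at ωB97M-V/def2-TZVP//B3LYP-D3(BJ)/def2-SVP in the gas phase for the benzyl member, -29.7 kcal/mol, and that for the 4-bromophenyl member, -29.9 kcal/mol, are about the same. One comparison remains, at the level of the geometries: the barrier in electronic energy above the separated molecules at B3LYP-D3(BJ)/def2-SVP in the gas phase for the 4-bromophenyl member, 19.3 kcal/mol, is lower than that for the benzyl member, 21.8 kcal/mol.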